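Two bonds have to be made in `CC(=O)[C:3]#[N+:7][O-:2].CC(C)[C:1]#[C:9]C>>CC(=O)[c:3]1[n:7][o:2][c:1](C(C)C)[c:9]1C`, and you can name them from the labels: C3-C9 and O2-C1. As drawn, from left to right, this step is a 1,3-dipolar cycloaddition of a nitrile oxide to an alkyne. What do you have on the left? In `CC(=O)[C:3]#[N+:7][O-:2]` you read the chain C3, N7, O2: C3 is triple-bonded to N7, N7 carries the formal positive charge and O2 the formal negative one, and C3 bears an acetyl group. And the partner? In `CC(C)[C:1]#[C:9]C` the triple bond runs between C1 and C9, with an isopropyl group on C1 and a methyl group on C9. Which alkyne carbon takes which end of the chain? C9, with its methyl group, takes C3; C1, with its isopropyl group, takes O2. What has to break? As drawn, no bond breaks: C3-N7 and C1-C9 are triple bonds on the left and ring bonds on the right. What is new in `CC(=O)[c:3]1[n:7][o:2][c:1](C(C)C)[c:9]1C` is a ring of five atoms, running C3, N7, O2, C1, C9, and both formal charges are gone. Counted from the separated molecules: electronic energies, gas phase, geometries from B3LYP-D3(BJ)/def2-SVP throughout. +2.8 kcal/mol: by so much this step's barrier moves from B3LYP-D3(BJ)/def2-SVP, 8.7 kcal/mol, to B3LYP-D3(BJ)/def2-TZVP, 11.5 kcal/mol. That move has a median of +2.8 kcal/mol in its class (138 steps computed alike) and runs from +2.1 kcal/mol to +3.7 kcal/mol in eight of ten: this step lies inside that span. The barrier at B3LYP-D3(BJ)/def2-TZVP of a next step computed alike is estimated by its barrier at B3LYP-D3(BJ)/def2-SVP with the class's median added, give or take 0.9 kcal/mol: eight of ten or more of the counted steps lay inside. Taken as it is, this step's barrier at B3LYP-D3(BJ)/def2-SVP misses the one at B3LYP-D3(BJ)/def2-TZVP by 2.8 kcal/mol; the class's median added gives a sum of 11.5 kcal/mol, 0.0 kcal/mol away: within the allowance. This step does not belong to the 138 steps counted.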